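The bonds to be made and broken can be read from `COc1ccccc1[S@@:2](=O)[O:4][CH2:9][CH:7]=[CH2:8]>>COc1ccccc1[S:2](=O)([CH2:8][CH:7]=[CH2:9])=[O:4]`: C8-S2 forms and C9-O4 breaks. The step drawn here, read from left to right, is a [2,3] rearrangement of an allyl sulfinate to an allyl sulfone. The reactant is a sulfinate ester. S2 carries one doubly bonded oxygen, the singly bonded O4 and a benzene ring with a methoxy group on the carbon next to the one bearing S2; the sulfur is drawn as a stereocentre. O4 links S2 to the allyl chain through its methylene carbon C9, and C9 is joined to C7, which is double-bonded to the terminal methylene C8. As drawn, the chain reaches S2 through its other end, C8. C8-C7 drops to a single bond, C7-C9 rises to a double bond, and O4-S2 rises to a double bond. At the saddle point the reacting atoms S2, O4, C9, C7 and C8 form a ring of five atoms. The product is a sulfone: S2 now bears two doubly bonded oxygens, the benzene ring and C8, and C9 is the new terminal methylene. On geometries from B3LYP-D3(BJ)/def2-SVP throughout: electronic energies in the gas phase, with barriers from the reactant at its lowest located minimum. -1.0 kcal/mol: by so much this step's barrier moves from M06-2X/def2-TZVP, 36.8 kcal/mol, to ωB97M-V/def2-TZVP, 35.8 kcal/mol. In its class 98 steps are computed alike, median move -1.5 kcal/mol; eight of ten of those steps lie between -1.9 kcal/mol and -1.1 kcal/mol: this step lies over the upper end of that span. What carries over to a next step computed alike is the barrier at M06-2X/def2-TZVP plus the class's median, with an allowance of 0.4 kcal/mol, as an estimate of the barrier at ωB97M-V/def2-TZVP: eight of ten or more of the counted steps lay inside. With nothing added this step's barriers at M06-2X/def2-TZVP and at ωB97M-V/def2-TZVP lie 1.0 kcal/mol apart; counting the median in, the sum is 35.3 kcal/mol, the distance 0.5 kcal/mol: outside the allowance. This step is one of the 98 steps counted.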